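`C/[CH:9]=[CH:3]\C[C:4](=O)[CH:8]=O`

Two bonds have to be made here, C4-C3 and C8-C9, and one bond, C4-C8, has to be broken. The starting molecule is `C/[CH:9]=[CH:3]\C[C:4](=O)[CH:8]=O`, and it ends as `C[CH:9]([CH:8]=O)[CH:3]1C[C:4]1=O`.

What do the drawn structures say about these atoms? C4 is the ketone carbon and C8 the aldehyde carbon next to it. C3 and C9 are the two carbons of the alkene, and a methylene group links C3 to C4. C3-C9 drops to a single bond. The aldehyde group leaves C4 and ends on C9, while C4 takes hold of C3. C3, the methylene carbon and C4 then make up a ring of three carbons in the product, with the ketone oxygen still on C4.

What shape does the saddle point take? The reacting atoms C3, C4, C8 and C9 form a ring of four atoms there. The geometries of the saddle point and of the minima on both sides were found at B3LYP-D3(BJ)/def2-SVP, and each of the other levels is a single point on them.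

How high is the barrier, and what does each of the other levels say of it? A convention comes before any energy: what follows is electronic energy at B3LYP-D3(BJ)/def2-SVP in the gas phase wherever nothing else is named, with each barrier counted from the minimum at the reactant end of the path.

For the climb to the saddle point, with the saddle point and the minima on both sides kept as optimised at B3LYP-D3(BJ)/def2-SVP, the barrier in electronic energy above the minimum at the reactant end of the path in the gas phase comes to 71.4 kcal/mol at B3LYP-D3(BJ)/def2-SVP, 71.9 kcal/mol at B3LYP/def2-SVP and 71.1 kcal/mol at ωB97M-V/def2-TZVP.

What lies at the far end of the path? At the geometry's own level the calculation finds a reaction energy in electronic energy between the minima at the two ends of the path at B3LYP-D3(BJ)/def2-SVP in the gas phase that comes to 14.0 kcal/mol. The level that leaves out the dispersion term has a reaction energy in electronic energy between the minima at the two ends of the path at B3LYP/def2-SVP//B3LYP-D3(BJ)/def2-SVP in the gas phase that comes to 14.4 kcal/mol. The third level yields a reaction energy in electronic energy between the minima at the two ends of the path at ωB97M-V/def2-TZVP//B3LYP-D3(BJ)/def2-SVP in the gas phase that comes to 12.7 kcal/mol.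

How does each of the other levels stand against the geometry's own for the barrier? Taken in the same order, in electronic energy in the gas phase, the change from B3LYP-D3(BJ)/def2-SVP to B3LYP/def2-SVP//B3LYP-D3(BJ)/def2-SVP moves the barrier, counted from the minimum at the reactant end of the path, by 0.5 kcal/mol, which counts as about the same. Then, in electronic energy in the gas phase, the change from B3LYP-D3(BJ)/def2-SVP to ωB97M-V/def2-TZVP//B3LYP-D3(BJ)/def2-SVP moves the barrier, counted from the minimum at the reactant end of the path, by 0.3 kcal/mol, which counts as about the same.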